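`Fc1cc(F)cc([C@@H:11]2[CH:1]=[CH:8][CH2:4][CH:9]=[CH:2]2)c1`

The question: in the step below, what sits at the reacting atoms, and which bonds change between them?

A difluorophenyl group sits on C11 in the reaction `Fc1cc(F)cc([C@@H:11]2[CH:1]=[CH:8][CH2:4][CH:9]=[CH:2]2)c1>>Fc1cc(F)cc(-[c:11]2[cH:1][cH:8][cH:4][cH:9][cH:2]2)c1.[H][H]`. As drawn, from left to right, this step is a loss of dihydrogen from a cyclohexa-1,4-diene to an arene.

The reactant holds one six-membered carbon ring, running C11, C1, C8, C4, C9, C2, and this ring is joined at C11 to the difluorophenyl group. That group carries its two fluorine atoms meta to the carbon attached to C11, and neither fluorine stands on a reacting atom. C11 bears four single bonds: to the aryl carbon, to C1, to C2 and to H11. C4 lies three bonds from C11 along either path around the ring. It is a methylene carbon, bonded to C8, C9, H4 and one further hydrogen. C1 and C2 flank C11, C8 and C9 flank C4, and each of these four carbons bears one hydrogen. The two double bonds of the reactant are C1-C8 and C9-C2, and each joins a neighbour of C11 to a neighbour of C4.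

Two bonds to hydrogen break: H11-C11 and C4-H4. One bond forms: H11-H4, between two hydrogen atoms that stand on different carbons in the reactant. Within the ring, C11-C1, C11-C2, C8-C4 and C4-C9 gain double-bond character, and the bond order of C1-C8 and of C9-C2 goes down. What is new in the product is the arene ring: C11 bears the difluorophenyl group and no hydrogen, and C4 bears a single hydrogen. H11 and H4 leave as the second product, dihydrogen.

In this class one molecule passes through the saddle point; level, geometries and harmonic frequencies: B3LYP-D3(BJ)/def2-SVP, gas phase; both barriers count from the reactant at its lowest located minimum. Added here is the change in zero-point energy, the energy that a molecule's vibrations keep even at absolute zero. The barrier goes from 45.4 kcal/mol in electronic energy to 40.3 kcal/mol with zero-point energy: by -5.1 kcal/mol. In the 74 reactions counted for this class the median correction is -4.6 kcal/mol, four in five from -5.0 kcal/mol to -4.4 kcal/mol. A margin of 0.4 kcal/mol around the electronic barrier less 4.6 kcal/mol took in at least four in five of these reactions: keep it for a further reaction. What the median correction gives here, 40.8 kcal/mol, misses the computed 40.3 kcal/mol by 0.5 kcal/mol: outside the margin.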